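The ring of atoms in which the bonds change holds five atoms at the transition state, and the labels in `N#CC[N:4]=[N+:7]=[N-:9].CC[C:8]#[C:1]C(=O)OC>>CC[c:8]1[n:4](CC#N)[n:7][n:9][c:1]1C(=O)OC` pick them out: N4, N7 and N9 of the azide, C8 and C1 of the alkyne. Take the azide. It is a chain of three nitrogens: N4 carries a methylene group that in turn carries a cyano group, N7 stands in the middle with a formal plus charge, and N9 stands at the free end with a formal minus charge. Now the alkyne. C8 carries an ethyl group, C1 carries a methyl ester, and the triple bond C8-C1 joins them. Each partner brings two reacting ends: N4 and N9 on one side, C8 and C1 on the other.

For anyone making this triazole, the first thing to read off the drawing is which way round the partners have joined. Across the arrow, N4 ends up bonded to C8, and N9 ends up bonded to C1. So two bonds form, N4-C8 and N9-C1, and no atom leaves: everything in the two reactants is still there in the product. N4-N7 and N7-N9 are drawn as double bonds in the azide and as ring bonds in the product. C8-C1 is drawn as a triple bond in the alkyne and as a ring bond in the product. The cyano group keeps its triple bond on both sides of the arrow, and the ethyl group and the ester come through unchanged.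

The product is a triazole, a ring of five atoms with three nitrogens side by side and two carbons. Its ethyl group on C8 and its cyanomethyl arm on N4 stand on neighbouring ring atoms, and the ester on C1 stands next to N9. The open question is how high the barrier to this one step is.

Energies are electronic, at B3LYP-D3(BJ)/def2-SVP; the barrier is counted from the complex of the two partners; each number in a solvent rests on single points at the gas-phase geometries and is set against the gas phase; 0.5 kcal/mol or less counts as about the same. For this step the calculation gives a barrier of 22.4 kcal/mol in the gas phase. In acetonitrile the conductor-like model lowers the barrier by 2.4 kcal/mol and SMD lowers it by 3.0 kcal/mol. In toluene the conductor-like model lowers the barrier by 1.2 kcal/mol and SMD lowers it by 1.7 kcal/mol. In the conductor-like model the barrier comes out 1.2 kcal/mol lower in acetonitrile than in toluene. Charges are IAO charges. The labelled atoms are N4, N7 and N9 of the azide and C8 and C1 of the alkyne as drawn, and the bonds that change at them are the new N4-C8 and N9-C1 and the existing N4-N7, N7-N9 and C8-C1. Signs aside, the labelled atoms bear 0.29 e less charge at the transition state than at the reactant end of the path. Of every 100 steps computed alike whose labelled atoms bear over 0.10 e less charge, signs aside, at the transition state, acetonitrile in the conductor-like model lowers the barrier in 31, leaves it about the same in 36 and raises it in 33: this step is one of the 31 with the lower barrier; in SMD acetonitrile lowers this step's barrier.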